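The phenyl ring and the dimethoxymethyl group sit right on the reacting atoms in `c1ccc([C:5]#[N+:8][S-:7])cc1.COC(OC)[C:1]#[CH:6]>>COC(OC)[c:1]1[c:5](-c2ccccc2)[n:8][s:7][cH:6]1`. On the left, C5 carries the phenyl ring and is triply bonded to N8, which bears a formal positive charge. S7 stands at the end of that chain of three atoms and bears the formal negative charge. In the alkyne, C1 carries the dimethoxymethyl group, and C6 is the terminal carbon with its one hydrogen.

As drawn, from left to right, this step is a 1,3-dipolar cycloaddition of a nitrile sulfide to an alkyne.

Two bonds form, C5-C1 and S7-C6. A five-membered ring closes, made up of C1, C5, N8, S7 and C6. In the product the phenyl ring and the dimethoxymethyl group stand on neighbouring ring carbons, and C6 keeps its hydrogen.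

The saddle point and the minima on both sides were optimised at B3LYP-D3(BJ)/def2-SVP. Every other level here is a single point on those structures. How high is the barrier at the level of the optimisation, and what do the other levels give for the same saddle point?

What follows is electronic energy at B3LYP-D3(BJ)/def2-SVP in the gas phase, with each barrier counted from the separated molecules, wherever nothing else is named. The climb to the saddle point comes out as a 4.4 kcal/mol barrier at B3LYP-D3(BJ)/def2-SVP in the gas phase, in electronic energy, above the separated molecules. Another basis set on the same functional brings a 4.5 kcal/mol barrier at B3LYP-D3(BJ)/6-31G(d)//B3LYP-D3(BJ)/def2-SVP in the gas phase, in electronic energy, above the separated molecules. A third basis set on it leads to a 7.6 kcal/mol barrier at B3LYP-D3(BJ)/def2-TZVP//B3LYP-D3(BJ)/def2-SVP in the gas phase, in electronic energy, above the separated molecules. With a second functional on that third basis set, the step has a 6.6 kcal/mol barrier at PBE0-D3(BJ)/def2-TZVP//B3LYP-D3(BJ)/def2-SVP in the gas phase, in electronic energy, above the separated molecules. The remaining level has its own functional and its own basis set, and there the calculation finds a 9.5 kcal/mol barrier at ωB97X-D/6-311+G(d,p)//B3LYP-D3(BJ)/def2-SVP in the gas phase, in electronic energy, above the separated molecules.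

What separates the two sides of the step, the open reactants and the closed ring of `COC(OC)c1csnc1-c1ccccc1`? At the level of the optimisation the step has a -82.2 kcal/mol reaction energy at B3LYP-D3(BJ)/def2-SVP in the gas phase, in electronic energy, between the separate, relaxed molecules of the two sides. The second basis set gives a -82.5 kcal/mol reaction energy at B3LYP-D3(BJ)/6-31G(d)//B3LYP-D3(BJ)/def2-SVP in the gas phase, in electronic energy, between the separate, relaxed molecules of the two sides. The third has a -78.6 kcal/mol reaction energy at B3LYP-D3(BJ)/def2-TZVP//B3LYP-D3(BJ)/def2-SVP in the gas phase, in electronic energy, between the separate, relaxed molecules of the two sides. The second functional brings a -91.1 kcal/mol reaction energy at PBE0-D3(BJ)/def2-TZVP//B3LYP-D3(BJ)/def2-SVP in the gas phase, in electronic energy, between the separate, relaxed molecules of the two sides. The remaining level ends with a -84.3 kcal/mol reaction energy at ωB97X-D/6-311+G(d,p)//B3LYP-D3(BJ)/def2-SVP in the gas phase, in electronic energy, between the separate, relaxed molecules of the two sides.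

How far does each barrier stand from the one at the level of the optimisation? Taking the levels in the same order, set against B3LYP-D3(BJ)/def2-SVP, B3LYP-D3(BJ)/6-31G(d)//B3LYP-D3(BJ)/def2-SVP moves the barrier, counted from the separated molecules, by 0.1 kcal/mol: the two values count as about the same; both barriers are in electronic energy in the gas phase. For the third basis set, set against B3LYP-D3(BJ)/def2-SVP, B3LYP-D3(BJ)/def2-TZVP//B3LYP-D3(BJ)/def2-SVP raises the barrier, counted from the separated molecules, by 3.2 kcal/mol; both barriers are in electronic energy in the gas phase. Turning to the second functional, set against B3LYP-D3(BJ)/def2-SVP, PBE0-D3(BJ)/def2-TZVP//B3LYP-D3(BJ)/def2-SVP raises the barrier, counted from the separated molecules, by 2.2 kcal/mol; both barriers are in electronic energy in the gas phase. And for the remaining level, set against B3LYP-D3(BJ)/def2-SVP, ωB97X-D/6-311+G(d,p)//B3LYP-D3(BJ)/def2-SVP raises the barrier, counted from the separated molecules, by 5.1 kcal/mol; both barriers are in electronic energy in the gas phase.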